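Which groups sit on or next to the reacting atoms of `O=[C:5]=[CH:9]/[CH:7]=[C:4](/F)[CH:1]=[CH2:3]>>O=[C:5]1[CH2:3][CH:1]=[C:4](F)[CH:7]=[CH:9]1`? The step drawn here, read from left to right, is a six-electron ring closure of a dienylketene to a cyclohexa-2,4-dienone.

The reacting atoms are the two ends of the chain. C5 is the ketene carbon: it bears a double bond to oxygen and a double bond to C9, which carries one hydrogen. C3 is a methylene end, double-bonded to C1. C1 carries one hydrogen and stands next to C4, the carbon that bears the fluorine.

Which bonds change? C5-C3 forms. C5-C9 drops to a single bond, C7-C4 drops to a single bond and C1-C3 drops to a single bond. C9-C7 rises to a double bond and C4-C1 rises to a double bond.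

What is new in `O=[C:5]1[CH:9]=[CH:7][C:4](F)=[CH:1][CH2:3]1`? It is a six-membered carbon ring in which C5 is a ring ketone carbon and C3 a ring methylene.

Both barriers are electronic energies in the gas phase, counted from the reactant at its lowest located minimum, on geometries from B3LYP-D3(BJ)/def2-SVP.

13.3 kcal/mol at B3LYP-D3(BJ)/def2-SVP, 14.4 kcal/mol at B3LYP-D3(BJ)/def2-TZVP: this step's barrier moves by +1.1 kcal/mol between the two.

The moves of 127 steps computed alike in its class have the median +1.3 kcal/mol; the middle eight tenths reach from +0.9 kcal/mol to +1.9 kcal/mol: this step lies inside that span.

What carries over to a next step computed alike is the barrier at B3LYP-D3(BJ)/def2-SVP plus the class's median, with an allowance of 0.6 kcal/mol, as an estimate of the barrier at B3LYP-D3(BJ)/def2-TZVP: eight of ten or more of the counted steps lay inside.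

Before anything is added, this step's two barriers stand 1.1 kcal/mol apart; once the median is added the distance is 0.2 kcal/mol (the sum: 14.6 kcal/mol): within the allowance.

The 127 steps counted include this step.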